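I have a step in which one molecule comes apart into three: what changes in it, and how should I read its barrier?

Start with the groups at the reacting atoms. In `[H]/N=[C:8](\[CH2:4][OH:7])[CH2:3]C>>[O:7]=[CH2:4].C[CH:3]=[C:8]=N.[H][H]` the carbon C8 bears a nitrogen by a double bond, and that nitrogen carries one hydrogen; C8 also bears a hydroxymethyl group through C4 and an ethyl group through C3. The steps classed with this one are steps that start from one molecule, taken from two public data sets and computed anew; they share one pattern of bonds with it: a hydrogen-hydrogen bond forms, a carbon-carbon bond breaks, a carbon-hydrogen bond breaks, a hydrogen-oxygen bond breaks, a carbon-carbon single bond becomes a double bond and a carbon-oxygen single bond becomes a double bond. The class takes in which changing bonds share an atom and leaves out all else in a structure; in size the members go up to 8 non-hydrogen atoms.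

The reactant `[H]/N=[C:8](/[CH2:3]C)[CH2:4][OH:7]` is an imine with an alcohol group on one side of C8. O7 bears H7, C4 bears two hydrogens, and C3 bears H3, a second hydrogen and a methyl group. Two hydrogens from different ends of the molecule are joined: O7-H7 breaks, C3-H3 breaks, and H7-H3 forms, which gives molecular hydrogen `[H][H]`. C4-C8 breaks as well, and that parts the hydroxymethyl carbon from C8. At the saddle point the reacting atoms form a ring of six atoms: H7, O7, C4, C8, C3 and H3. C4-O7 rises to a double bond, which gives formaldehyde `C=O`. C3-C8 rises to a double bond, which gives the ketenimine `C[CH:3]=[C:8]=N`, where C8 now bears two double bonds, one to C3 and one to nitrogen.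

In this class one molecule passes through the saddle point; its barriers here are measured from the minimum at the reactant end of the path, at B3LYP-D3(BJ)/def2-SVP, on that level's own geometries and harmonic frequencies, the gas ideal at 1 atm, 298.15 K. From electronic to Gibbs free energy a barrier adds three changes: zero-point energy, thermal enthalpy, and entropy times minus the temperature. In electronic energy the barrier is 93.9 kcal/mol, in free energy 85.2 kcal/mol: this step's correction comes to -8.7 kcal/mol. The entropy term alone comes to -0.5 kcal/mol: a single molecule keeps its translation and nearly all its rotation on the way to the saddle point. Four in five of 41 counted steps of the class show a correction from -8.7 kcal/mol to -5.5 kcal/mol, median -7.5 kcal/mol; this step's correction lies at the lower end of that range. With only the electronic barrier of a further step in hand: take off 7.5 kcal/mol, keep 2.0 kcal/mol as margin; at least four of five counted steps lay inside. Applied here the rule yields 86.4 kcal/mol, the calculation 85.2 kcal/mol; that leaves 1.2 kcal/mol, which is inside the margin. For steps of this kind the more reliable ωB97M-V/def2-TZVP puts the electronic barrier about 10 kcal/mol higher than B3LYP-D3(BJ)/def2-SVP does, which would make it about 104 kcal/mol for this step.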